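Let us begin with what is drawn on the board. Our reactant, `CC[n:1]1[n:2][n:8][c:7](-c2ccccc2)[n:3]1`, is a five-membered ring of four nitrogens and one carbon. The ethyl group stands on N1, the phenyl group stands on C7, and N3 lies between those two atoms, bonded to both. The other way round the ring, N2 and N8 link N1 to C7.

Now we compare this with the products. Two ring bonds break, C7-N8 and N1-N2, and no bond forms. N2 and N8 leave as dinitrogen, `N#N`. The other product is `CC[N-:1][N+:3]#[C:7]c1ccccc1`, with a negative charge drawn on N1, a positive charge drawn on N3, and a triple bond drawn between N3 and C7.

What would one expect from these structures alone? The forecaster reasoned that the ring must give up its ring stabilisation and two sigma bonds. It argued that the emerging triple bonds would repay only part of that price at the transition state. The phenyl group on C7 should lower the barrier somewhat through conjugation with the developing dipole. The forecaster thought dinitrogen an exceptionally stable leaving group, so the step should be roughly thermoneutral. The forecaster concluded that the transition state would stand near the middle of the path.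

The sequence was reasoned from the bonds themselves. The forecaster judged N1-N2 intrinsically weaker than C7-N8. It also reasoned that conjugation with the phenyl ring would stiffen C7-N8. The forecaster expected N1-N2 to lengthen ahead of C7-N8, and it expected a single stage with one transition state and no intermediate.

So we carry some questions along the path: how high is the top, where does it lie, and how do the two ring bonds go?

Let us fix our terms as we set off: energies are given in electronic energy at B3LYP-D3(BJ)/def2-SVP in the gas phase, unless something else is named, and a barrier is counted from the minimum at the reactant end of the path. The bond orders are of Wiberg's kind, in the IAO basis.

The two bonds that have to break are what we look at on the climb, and in the calculation at 26% of the stretch of the path in which the bonds change the electronic energy at B3LYP-D3(BJ)/def2-SVP in the gas phase is 30.2 kcal/mol above the minimum at the reactant end of the path, with C7-N8 at 1.42 Å (bond order 1.11), N1-N2 at 1.84 Å (0.73).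

Where does the top of the climb lie? The transition state comes at 56% of the stretch of the path in which the bonds change. Concerning its position, the blind forecast that the transition state would be central does not hold: judged by how far the bond changes have come, the transition state is late.

And how high do we have to go? The calculation finds a 44.2 kcal/mol barrier in electronic energy above the minimum at the reactant end of the path at B3LYP-D3(BJ)/def2-SVP in the gas phase, and beside it stands a 52.0 kcal/mol barrier in electronic energy above the minimum at the reactant end of the path at ωB97M-V/def2-TZVP//B3LYP-D3(BJ)/def2-SVP in the gas phase. The blind forecast of 38.0 kcal/mol for the barrier in electronic energy above the minimum at the reactant end of the path at B3LYP-D3(BJ)/def2-SVP in the gas phase came out 6.2 kcal/mol too low.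

Past the top we follow the descent toward the two products, with a last look at the same two bonds: at 99% of the stretch of the path in which the bonds change the electronic energy at B3LYP-D3(BJ)/def2-SVP in the gas phase is 32.2 kcal/mol above the minimum at the reactant end of the path, with C7-N8 at 2.44 Å (bond order 0.08), N1-N2 at 2.55 Å (0.08). At this level, with both bonds all but broken, the path still lies uphill of the roughly thermoneutral outcome that the forecaster expected.

Do the two ring bonds go in sequence, then? The blind forecast that N1-N2 would change before C7-N8 along the path has the numbers leaning in its favour: they put N1-N2 ahead on the climb, though not by enough on every measure for a firm call. And for the overall shape of the reaction, the forecast that the path would run in one stage holds: along the path the bonds change in one stage.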